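Read as drawn, `COC[C:2]#[N+:1][S-:4].COC(=O)[C:7]#[C:5]C(F)(F)F>>COC[c:2]1[n:1][s:4][c:7](C(=O)OC)[c:5]1C(F)(F)F` places a methoxymethyl group on the reacting carbon of the nitrile sulfide and a different group on each carbon of the alkyne. The step drawn here, read from left to right, is a 1,3-dipolar cycloaddition of a nitrile sulfide to an alkyne.

The nitrile sulfide `COC[C:2]#[N+:1][S-:4]` is a chain of three reacting atoms: C2, N1 and S4. C2 is joined to N1 by a triple bond and carries the methylene end of the methoxymethyl group, with the ether oxygen one atom away from C2. N1 bears the formal positive charge and has C2 and S4 as its two neighbours. S4 is terminal, bears the formal negative charge and has N1 as its one neighbour. The alkyne `COC(=O)[C:7]#[C:5]C(F)(F)F` has a triple bond, C5-C7, with no hydrogen on either carbon. C5 carries the trifluoromethyl group, and C7 carries the methyl ester group, attached through its carbonyl carbon.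

Two bonds form between the molecules. C2-C5 joins the nitrile carbon to the alkyne carbon that bears the trifluoromethyl group, and S4-C7 joins the terminal sulfur to the alkyne carbon that bears the ester group. No bond is drawn as breaking: C2-N1 and C5-C7, each drawn triple in its reactant, both stand as ring bonds in the product. New in the product `COC[c:2]1[n:1][s:4][c:7](C(=O)OC)[c:5]1C(F)(F)F` is a five-membered ring of C2, N1, S4, C7 and C5, in which C2 bears the methoxymethyl group, C5 the trifluoromethyl group and C7 the ester group, and the formal charges on N1 and S4 are gone.

Electronic energies in the gas phase, barriers from the complex of the two partners; both levels on geometries from B3LYP-D3(BJ)/def2-SVP. From the separated molecules this step's barrier at B3LYP-D3(BJ)/def2-SVP reads -1.7 kcal/mol: the minus sign means that the saddle point lies below them; they first bind to a complex 9.6 kcal/mol below them, and from that complex the barriers here are counted. One caution: in a basis of this size each partner borrows the other's basis functions once the two are close, which lowers the complex and the transition state by a few kcal/mol against the separated molecules (basis-set superposition). This step's barrier reads 7.9 kcal/mol at B3LYP-D3(BJ)/def2-SVP and 10.4 kcal/mol at ωB97M-V/def2-TZVP, a move by +2.5 kcal/mol. Its class, 363 steps computed alike, has a median of +2.1 kcal/mol for that change, with eight of ten from +0.8 kcal/mol to +3.1 kcal/mol: this step lies inside that span. The barrier at B3LYP-D3(BJ)/def2-SVP with the class's median added came within 1.3 kcal/mol of the barrier at ωB97M-V/def2-TZVP in eight of ten or more of these steps: allow for as much on a next step of the class. For this step the sum is 10.0 kcal/mol and the barrier at ωB97M-V/def2-TZVP 10.4 kcal/mol: 0.4 kcal/mol apart, within the allowance; with nothing added the two barriers lie 2.5 kcal/mol apart; this step is itself among the 363 steps counted.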